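How high is the barrier of this step, and in which kind of energy and from which zero is that height counted? The step as drawn is `COC(=O)[N:2]=[N+:5]=[N-:6].C[C:3]#[C:9]C1CCC1>>COC(=O)[n:2]1[n:5][n:6][c:9](C2CCC2)[c:3]1C`. N2 carries the ester group, and N6 is the unsubstituted end of the azide. On the alkyne, C3 carries a methyl group and C9 a cyclobutyl ring. Two bonds form, N2-C3 and N6-C9, and the product ring has five atoms. As drawn, from left to right, this step is a 1,3-dipolar cycloaddition of an azide to an alkyne.

The forecaster reasoned that the ester group on N2 would pull electron density out of the azide, which should lower the barrier. It reasoned that an internal alkyne with no activating group would react more slowly than a terminal one. The methyl and cyclobutyl groups were expected to add a small cost as the two ends approach. The forecaster judged the barrier from the balance of these effects. For the reaction energy, the forecaster reasoned that two pi bonds would be traded for two sigma bonds. It expected the triazole ring to add stabilization, and it expected the ester group on the ring nitrogen to temper this slightly.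

One convention comes before any energy: unless the sentence names something else, read every energy as electronic energy at ωB97M-V/def2-TZVP on geometries from B3LYP-D3(BJ)/def2-SVP in the gas phase and every barrier as measured from the separated molecules. The calculation places the saddle point at a barrier that comes to 20.7 kcal/mol in electronic energy above the separated molecules at ωB97M-V/def2-TZVP//B3LYP-D3(BJ)/def2-SVP in the gas phase. The blind forecast of 25.0 kcal/mol for the barrier in electronic energy above the separated molecules at ωB97M-V/def2-TZVP//B3LYP-D3(BJ)/def2-SVP in the gas phase lies 4.3 kcal/mol over the calculated value.

Zero-point energy is the vibrational energy that a molecule keeps even at absolute zero. That term brings a barrier that comes to 21.2 kcal/mol in electronic energy with zero-point energy above the separated molecules at ωB97M-V/def2-TZVP//B3LYP-D3(BJ)/def2-SVP in the gas phase. Going from electronic energy to electronic energy with zero-point energy at B3LYP-D3(BJ)/def2-SVP in the gas phase moves the barrier, counted from the separated molecules, by 0.5 kcal/mol: the two values count as about the same. The next kind of energy gives a barrier that comes to 20.9 kcal/mol in enthalpy above the separated molecules at ωB97M-V/def2-TZVP//B3LYP-D3(BJ)/def2-SVP in the gas phase. Going from electronic energy to enthalpy at B3LYP-D3(BJ)/def2-SVP in the gas phase moves the barrier, counted from the separated molecules, by 0.2 kcal/mol: the two values count as about the same. The step then shows a barrier that comes to 33.8 kcal/mol in free energy (harmonic, 1 atm) above the separated molecules at ωB97M-V/def2-TZVP//B3LYP-D3(BJ)/def2-SVP in the gas phase. Going from electronic energy to free energy (harmonic, 1 atm) at B3LYP-D3(BJ)/def2-SVP in the gas phase raises the barrier, counted from the separated molecules, by 13.1 kcal/mol. Treating the low modes after Grimme leads to a barrier that comes to 34.7 kcal/mol in free energy (low modes after Grimme, 1 atm) above the separated molecules at ωB97M-V/def2-TZVP//B3LYP-D3(BJ)/def2-SVP in the gas phase. The other standard state gives a barrier that comes to 31.9 kcal/mol in free energy (harmonic, 1 M) above the separated molecules at ωB97M-V/def2-TZVP//B3LYP-D3(BJ)/def2-SVP in the gas phase and a barrier that comes to 32.8 kcal/mol in free energy (low modes after Grimme, 1 M) above the separated molecules at ωB97M-V/def2-TZVP//B3LYP-D3(BJ)/def2-SVP in the gas phase.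

The second starting point is the complex that the two partners form. From this zero the calculation shows a barrier that comes to 25.8 kcal/mol in electronic energy above the complex of the two partners at ωB97M-V/def2-TZVP//B3LYP-D3(BJ)/def2-SVP in the gas phase. In free energy the same zero brings a barrier that comes to 26.6 kcal/mol in free energy (harmonic, 1 atm) above the complex of the two partners at ωB97M-V/def2-TZVP//B3LYP-D3(BJ)/def2-SVP in the gas phase. Counted from the complex of the two partners the barrier in electronic energy at B3LYP-D3(BJ)/def2-SVP in the gas phase is 8.2 kcal/mol higher than counted from the separated molecules. One caution: in a basis of this size each partner borrows the other's basis functions once the two are close, which lowers the complex and the transition state by a few kcal/mol against the separated molecules (basis-set superposition).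

The path ends with a reaction energy of -59.4 kcal/mol in electronic energy between the minima at the two ends of the path at B3LYP-D3(BJ)/def2-SVP in the gas phase. The same two minima show a reaction energy of -61.7 kcal/mol in electronic energy between the minima at the two ends of the path at ωB97M-V/def2-TZVP//B3LYP-D3(BJ)/def2-SVP in the gas phase. The two sides also have a reaction energy of -66.9 kcal/mol in electronic energy between the separate, relaxed molecules of the two sides at ωB97M-V/def2-TZVP//B3LYP-D3(BJ)/def2-SVP in the gas phase. The blind forecast of -63.0 kcal/mol for the reaction energy in electronic energy between the separate, relaxed molecules of the two sides at ωB97M-V/def2-TZVP//B3LYP-D3(BJ)/def2-SVP in the gas phase lies 3.9 kcal/mol over the calculated value.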